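`NC[N:2]([NH-:3])[C-:8]([N+:1]#[NH+:7])[NH2:4]`

Start with the groups around C8 in `NC[N:2]([NH-:3])[C-:8]([N+:1]#[NH+:7])[NH2:4]`. C8 is drawn as a carbanion and carries three nitrogen substituents: the amino nitrogen N4, which holds H4; the diazonium-type unit N1-N7, drawn with a triple bond and a positive charge on each nitrogen; and the tertiary nitrogen N2. N2 in turn bears an aminomethyl group and the anionic nitrogen N3. A negatively charged nitrogen and an amino hydrogen are thus held on the same small skeleton, with N4, C8 and N2 lying between H4 and N3.

The product is `[H]/[N:7]=[N:1]/[C:8](=[N:4]\[H])[N:2](CN)[NH2:3]`. Reading the two drawings side by side, the step is a proton shift. N4-H4 breaks and N3-H4 forms. C8-N4 rises to a double bond, leaving an imine where the amino group was, and the formal charges of the starting structure are gone. N3 ends as a neutral amino group on N2, and the N1-N7 unit is drawn as a diazene attached to C8.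

For someone planning around such a species, the questions are simple. How high is the climb for this proton shift? How much does the answer depend on the level chosen for the energy? The saddle point and the minima on both sides were optimised once, and every other level is a single point on those structures. The convention comes before any energy: the level is B3LYP-D3(BJ)/def2-SVP in the gas phase and the energies are given in electronic energy, unless something else is named; a barrier is counted from the minimum at the reactant end of the path.

Take the dispersion correction to begin with: at B3LYP-D3(BJ)/def2-SVP, in electronic energy, the D3(BJ) dispersion term moves the barrier, counted from the minimum at the reactant end of the path, by 0.2 kcal/mol, which counts as about the same. Next comes the change to another level with a larger basis set: set against B3LYP-D3(BJ)/def2-SVP, M06-2X/def2-TZVP//B3LYP-D3(BJ)/def2-SVP moves the barrier, counted from the minimum at the reactant end of the path, by 0.4 kcal/mol, which counts as about the same, both in electronic energy in the gas phase. For the remaining level, set against B3LYP-D3(BJ)/def2-SVP, ωB97M-V/def2-TZVP//B3LYP-D3(BJ)/def2-SVP lowers the barrier, counted from the minimum at the reactant end of the path, by 1.6 kcal/mol, both in electronic energy in the gas phase.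

Now the barriers themselves, in that order of levels: with the saddle point and the minima on both sides kept as optimised at B3LYP-D3(BJ)/def2-SVP, the barrier in electronic energy above the minimum at the reactant end of the path in the gas phase comes to 12.9 kcal/mol at B3LYP-D3(BJ)/def2-SVP, 12.7 kcal/mol at B3LYP/def2-SVP, 12.5 kcal/mol at M06-2X/def2-TZVP and 11.3 kcal/mol at ωB97M-V/def2-TZVP.

What does the proton shift return once the former H4 sits on N3? The optimisation level yields a reaction energy of -12.6 kcal/mol in electronic energy between the minima at the two ends of the path at B3LYP-D3(BJ)/def2-SVP in the gas phase. Leaving the dispersion term out, the calculation finds a reaction energy of -12.7 kcal/mol in electronic energy between the minima at the two ends of the path at B3LYP/def2-SVP//B3LYP-D3(BJ)/def2-SVP in the gas phase. The next single point comes out with a reaction energy of -19.8 kcal/mol in electronic energy between the minima at the two ends of the path at M06-2X/def2-TZVP//B3LYP-D3(BJ)/def2-SVP in the gas phase. The remaining single point has a reaction energy of -22.3 kcal/mol in electronic energy between the minima at the two ends of the path at ωB97M-V/def2-TZVP//B3LYP-D3(BJ)/def2-SVP in the gas phase.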